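`CC(C)(C)[C+]([CH:9]=[CH2:2])[CH:6]=[CH2:8]>>CC(C)(C)C1=[CH:6][CH2:8][CH2:2][CH+:9]1`

`CC(C)[C+]([CH:9]=[CH2:2])[CH:6]=[CH2:8]>>CC(C)C1=[CH:6][CH2:8][CH2:2][CH+:9]1`

The pair shown is made of two reactions of a single class: each time, from left to right as drawn, a 4 pi electrocyclic ring closure of a pentadienyl cation.

In both reactions the same five carbons do the work. On the left-hand side stands an open cation: a central carbon carrying the positive charge and two vinyl arms, one made of C9 and C2, the other of C6 and C8. On the right-hand side stands a five-membered ring cation, with the positive charge on C9 and a ring double bond between the central carbon and C6. The new bond is C2-C8, which closes the ring. C2-C9 drops to a single bond and C6-C8 drops to a single bond, so both double bonds of the left-hand side are gone. The one group that changes is a tert-butyl group in the tert-butyl member, an isopropyl group in the isopropyl member. On both sides it sits on the central carbon, next to C6 and C9, with one atom between that carbon and each of C2 and C8.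

Both reaction energies are defined alike: the difference between the reactant and the product, each at its lowest located minimum, with the left-hand side subtracted; only the kind of energy changes; level and medium stay B3LYP-D3(BJ)/def2-SVP and the gas phase; the four numbers rest on the structures optimised at B3LYP-D3(BJ)/def2-SVP, on which the harmonic frequencies are computed at the same level; which member has the lower, that is the more negative, reaction energy is said only for differences above 1.0 kcal/mol; zero-point correction means adding, for each molecule, the energy that its harmonic vibrations keep at absolute zero.

In electronic energy the tert-butyl member shows a reaction energy of -19.5 kcal/mol, the isopropyl member one of -18.1 kcal/mol; the tert-butyl member's reaction energy is the lower of the two, by 1.4 kcal/mol.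

The reaction energies in the zero-point-corrected energy are -18.9 kcal/mol (the tert-butyl member) and -17.5 kcal/mol (the isopropyl member); the two differ by 1.4 kcal/mol, with the tert-butyl member the lower.

Run the isopropyl member's reaction forwards and the tert-butyl member's backwards, on paper: the energy of that exchange is the isopropyl member's reaction energy less the tert-butyl member's.

Between electronic energy and the zero-point-corrected energy the shifts in reaction energy are +0.6 kcal/mol for the tert-butyl member, +0.6 kcal/mol for the isopropyl member; the difference is +1.4 kcal/mol both times: unchanged to the tenth.

For this class the count runs over 46 pairs, which draw on 33 reactions: a reaction energy shifts by 0.6 kcal/mol in the median, a difference by 0.3 kcal/mol (sizes only); eight in ten differences change by 0.4 kcal/mol at most; for the 44 pairs that can be ranked in electronic energy, the ranking in the zero-point-corrected energy is the same in 44, reversed in none and too close to call in none; the pairs counted for the class include this pair.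

If a pair is a new one of this class, estimate the difference in the zero-point-corrected energy by the one in electronic energy; eight times out of ten the two lie within 0.4 kcal/mol; the ranking is kept in 44 of 44 ranked pairs; for a single reaction energy the median shift is 0.6 kcal/mol: at least twice a difference's 0.3 kcal/mol; the 0.4 kcal/mol reflects how the differences scatter, not how accurate the harmonic treatment is.

The rule holds exactly here: the difference is the same to the tenth at both settings; the ranking is the same both times: the tert-butyl member lies lower in electronic energy and in the zero-point-corrected energy.

How often such an estimate holds was counted on some computed cases of the class; for further cases it may hold less often.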